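`C[C@H:3]1[CH:9]=[C:2](C2CC2)[CH2:8][C:1]1=[O:7]>>C/[CH:3]=[CH:9]/[C:2](C1CC1)=[CH2:8].[C-:1]#[O+:7]`

`C[C@H:3]1[CH:9]=[C:2](C=O)[CH2:8][C:1]1=[O:7]>>C/[CH:3]=[CH:9]/[C:2](C=O)=[CH2:8].[C-:1]#[O+:7]`

Read from left to right, both reactions drawn here are of one class: each is a cheletropic loss of carbon monoxide from a cyclic ketone to a diene.

What stays the same in both: the ring and everything that happens to it. Each reactant is a five-membered cyclic ketone with a methyl group on one ring carbon and one double bond in the ring. Reading the labels, C1 is the carbonyl carbon, double-bonded to O7. Its two ring neighbours are C3, which bears the methyl group, and the methylene carbon C8. C9 and C2 complete the ring: they share the ring double bond, C9 is attached to C3, and C2 is attached to C8. Two bonds break, C3-C1 and C8-C1, and none is drawn as forming between atoms that were unbonded. Along the four-carbon chain left behind, C3-C9 rises to a double bond, C2-C8 rises to a double bond, and C9-C2 drops to a single bond; in the departing carbon monoxide, C1-O7 rises to a triple bond. The one change is the group on C2: a cyclopropyl group in the cyclopropyl member, a formyl group in the formyl member. C2 is an end of neither breaking bond; it is directly bonded to C8, and it stands two bonds from C1. The products of each member are carbon monoxide, made of C1 and O7, and an open-chain diene with the methyl group on C3 and the varied group on C2.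

For either member a barrier is the height above the reactant at its lowest located minimum; a gap is called only where it is larger than 1.0 kcal/mol; the kind of energy and the level stay the same throughout: electronic energy, at B3LYP-D3(BJ)/def2-SVP; each structure is the one optimised in the gas phase, with the solvent model added by a single-point calculation.

In the gas phase one finds a barrier of 52.8 kcal/mol for the cyclopropyl member and of 49.6 kcal/mol for the formyl member: the formyl member has the lower barrier, by 3.2 kcal/mol.

The barriers in a conductor-like polarizable continuum model of toluene are 53.9 kcal/mol for the cyclopropyl member and 50.6 kcal/mol for the formyl member: the formyl member has the lower barrier, by 3.3 kcal/mol.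

With the change of medium the cyclopropyl member's barrier moves by +1.1 kcal/mol and the formyl member's by +1.0 kcal/mol; taken as the formyl member's barrier less the cyclopropyl member's, the gap is -3.2 kcal/mol in the gas phase and -3.3 kcal/mol in the conductor-like model of toluene, a move of 0.1 kcal/mol.

Across 320 counted pairs of 264 reactions in this class, a barrier's move has a median size of 1.1 kcal/mol, a gap's move one of 0.1 kcal/mol, and eight of ten gaps move by no more than 0.3 kcal/mol; where the gap is called in the gas phase, in 131 pairs, the order holds in the conductor-like model of toluene in 122, turns in none and is too close to call in 9; this pair is one of those counted.

If a further pair of this class is in question, what the gap is in the gas phase serves as the estimate in the conductor-like model of toluene, and eight of ten stay within 0.3 kcal/mol of that; a single barrier is another matter: its median move, 1.1 kcal/mol, is at least twice the gap's, 0.1 kcal/mol; the 0.3 kcal/mol comes from the spread of the gaps' moves and says nothing of the error of the continuum model.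

This pair's gap moves by 0.1 kcal/mol, within the allowance of 0.3 kcal/mol; the formyl member has the lower barrier in the gas phase and in the conductor-like model of toluene alike: the order holds.

How often such an estimate holds was counted on some computed cases of the class; for further cases it may hold less often.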